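Notes on the cyano shift that closes an aziridine, starting from `N#[C:7][NH:2]C/[CH:4]=[C:9](\N)O` and ending at `N#[C:7][C:9](N)(O)[CH:4]1C[NH:2]1`.

On seeing the structures, the forecaster thought of a cyano group walking from nitrogen to carbon while a three-membered ring closes. The forecaster pictured the lone pair on N2 attacking C4, and it reasoned that the alkene electrons would push toward C9. C9 was then expected to attack the cyano carbon C7 as that carbon let go of N2. The forecaster mistakenly argued that the amino and hydroxy groups on C9 should make this carbon nucleophilic enough to capture C7; such donors in fact make the far alkene carbon, C4, the nucleophilic one. The cyano carbon was thought to be a good migrating unit, able to take up electron density while its old bond stretched. Against that, the forecaster reasoned that building the small ring and giving up the conjugated alkene would cost energy, and that C7 would have to bridge N2 and C9 at long distances. From this the forecaster concluded that the barrier should lie above that of an ordinary polar addition. The forecaster judged the step to be energy-consuming, so it expected a late transition state. Both partial bonds to C7 were expected to be stretched to a similar length, with the forming one guessed as the longer of the two.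

Bookkeeping from the drawings, for my own reference. C9-C7 forms and N2-C4 forms. N2-C7 breaks. C9-C4 drops to a single bond. The product carries a three-membered ring made of N2, C4 and the methylene carbon between them. At the saddle point the reacting atoms form a ring of four atoms.

Now the geometry. For the new carbon-carbon bond, the optimised saddle point has a C9-C7 distance of 1.62 Å at the transition state, against a C9-C7 distance of 1.49 Å at the product end of the path. The blind forecast of 2.10 Å for C9-C7 at the transition state came out 0.48 Å too long. The old bond of the cyano carbon starts from an N2-C7 distance of 1.33 Å at the reactant end of the path and the calculation finds an N2-C7 distance of 1.50 Å at the transition state. On this breaking bond, the forecast of 1.95 Å for N2-C7 came out 0.45 Å too long. The ring-closing contact shows an N2-C4 distance of 1.81 Å, to be set beside an N2-C4 distance of 1.45 Å at the product end of the path.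

Next question: how far has each bond come? A convention to fix beforehand: by bond order is meant the Wiberg bond order in the IAO basis, by charge the IAO charge, at B3LYP-D3(BJ)/def2-SVP. In these terms, C9-C7 has made 77% of its change in bond order at the transition state. Then N2-C4 has made 57% of its change in bond order, and N2-C7 has made 33% of its change in bond order. Over the set, the three forming and breaking bonds have made 56% of their change in bond order on average. As to where the saddle point sits, the blind forecast that the transition state would be late does not hold: this is a central transition state. On sequence, along the path C9-C7 changes before N2-C4, and the path has a single stage.

Charges, each atom at both places. At the alkene carbon that takes the nitrogen I note C4 with a charge of -0.29 e at the reactant end of the path and C4 with a charge of 0.00 e at the transition state. At the migrating carbon I note C7 with a charge of 0.21 e at the reactant end of the path and C7 with a charge of 0.13 e at the transition state.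

Energies come at the end. Convention: unless something else is named, an energy here is an electronic energy at ωB97M-V/def2-TZVP on geometries from B3LYP-D3(BJ)/def2-SVP in the gas phase, and a barrier is counted from the minimum at the reactant end of the path. Between the two minima the computed result is a 14.2 kcal/mol reaction energy in electronic energy between the minima at the two ends of the path at ωB97M-V/def2-TZVP//B3LYP-D3(BJ)/def2-SVP in the gas phase. How high is the climb? The saddle point stands for a barrier in electronic energy above the minimum at the reactant end of the path at ωB97M-V/def2-TZVP//B3LYP-D3(BJ)/def2-SVP in the gas phase that comes to 76.5 kcal/mol. The blind forecast of 45.0 kcal/mol for the barrier in electronic energy above the minimum at the reactant end of the path at ωB97M-V/def2-TZVP//B3LYP-D3(BJ)/def2-SVP in the gas phase came out 31.5 kcal/mol too low.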